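`C/[N:6]=[C:1](N)/[C:7](C)=[CH:4]\O`

Student: If I swap the amino group on C1 for a methyl group, what does that do to the barrier of this ring closure?

Tutor: Read the two drawings before anything else. The amino member is `C/[N:6]=[C:1](N)/[C:7](C)=[CH:4]\O`, and the methyl member is `C/[N:6]=[C:1](C)/[C:7](C)=[CH:4]\O`. Both hold the chain N6, C1, C7, C4. N6 carries a methyl group, C7 carries a methyl group, and C4 carries the hydroxyl group and one hydrogen. The one position that varies is the group on C1. Written out for the amino member, the step is `C/[N:6]=[C:1](N)/[C:7](C)=[CH:4]\O>>C[N:6]1[C:1](N)=[C:7](C)[CH:4]1O`. The new bond is C4-N6, and it closes a ring of four atoms. C1-N6 drops to a single bond, C1-C7 rises to a double bond, and C7-C4 drops to a single bond. C1 itself gains no new partner. It is bonded to N6, one of the two atoms that join, and the varied group therefore sits next to a reacting end.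

What would one expect from that alone? The forecaster reasoned that an amino group on C1 would share its lone pair with N6 and would thereby stabilise the reactant. It expected that this sharing would be partly interrupted as the chain twists toward closure. The forecaster argued that the extra electron density on N6 would meet a C4 that the hydroxyl oxygen should also enrich, which it thought would be a mismatch; it was probably mistaken about C4, since the oxygen of an enol enriches the far carbon, here C7. The methyl group, it reasoned, would have no such stabilisation to give up. The forecaster expected the methyl member to have the lower barrier, and it expected a small gap since the group is one atom away from the forming bond.

A word on conventions comes next: unless something else is named, an energy here is an electronic energy at B3LYP-D3/TZVP in the gas phase, and a barrier is counted from the reactant as the data set optimised it on its own. The energies are the RGD1 data set's own, at B3LYP-D3/TZVP; the set assigned each saddle point to its reaction with a trained classifier and reports no path followed from any of them at a DFT level; bond orders and charges are ours, at B3LYP-D3(BJ)/def2-SVP on the data set's geometries. On which member comes out below: the blind forecast that the methyl member would have the lower barrier holds: the barrier in electronic energy at B3LYP-D3/TZVP in the gas phase (above the reactant as the data set optimised it on its own) for the methyl member, 45.6 kcal/mol, is lower than that for the amino member, 49.6 kcal/mol. Set side by side, the barrier in electronic energy at B3LYP-D3/TZVP in the gas phase (above the reactant as the data set optimised it on its own) of the amino member lies 4.0 kcal/mol above that of the methyl member. As for the size of that gap, the blind forecast of 2.0 kcal/mol for the gap by which the methyl member would lie below the other, both barriers taken in electronic energy at B3LYP-D3/TZVP in the gas phase (above the reactant as the data set optimised it on its own), came out 2.0 kcal/mol too small, which counts as a hit.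

Now to the two saddle points. A note on terms: bond orders are Wiberg bond orders in the IAO basis, at B3LYP-D3(BJ)/def2-SVP on the data set's geometries. The bond to ask about is C4-N6, with N6 next to the varied group. Here the share of its change in bond order that C4-N6 has made at the transition state of the methyl member, 45%, and that at the transition state of the amino member, 45%, are about the same. On where each saddle point lies between its two sides, the transition state is central in both members. What remains is the product side, where the closed rings `CC1=C(N)N(C)C1O` and `CC1=C(C)N(C)C1O` stand against their open chains: the reaction energy in electronic energy at B3LYP-D3/TZVP in the gas phase (between the molecules of the two sides, each as the data set optimised it on its own) for the methyl member, 12.9 kcal/mol, is lower than that for the amino member, 24.2 kcal/mol.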